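`COC(=O)C[C:7]#[N+:2][S-:1].c1cncc([C:3]#[CH:4])c1`

On C7 of `COC(=O)C[C:7]#[N+:2][S-:1]` sits a methylene group, and that methylene carries a methyl ester, which places the ester carbonyl carbon one atom away from C7. C7 is drawn with a triple bond to N2, which bears a formal positive charge. N2 is in turn bonded to S1, which bears a formal negative charge and carries no other group. The second reactant, `c1cncc([C:3]#[CH:4])c1`, is a pyridine with an ethynyl group on a ring carbon meta to the ring nitrogen. Of the two triple-bonded carbons, C3 is the one attached to the pyridine ring, and C4 is the terminal carbon, which carries a single hydrogen. Two new bonds form in this reaction, C7-C3 and S1-C4, and they tie the two ends of the carbon-nitrogen-sulfur chain to the two carbons of the triple bond, while C7-N2 and C3-C4, each triple as drawn, become bonds of the new ring. The product, `COC(=O)C[c:7]1[n:2][s:1][cH:4][c:3]1-c1cccnc1`, is an isothiazole, a five-membered ring of three carbons, one nitrogen and one sulfur, and it is drawn without formal charges. Around this ring, N2 and S1 remain joined as neighbours. C7 keeps its methylene group with the methyl ester and now stands between N2 and C3. C3 keeps the pyridine ring and stands between C7 and C4. C4 keeps its hydrogen and is bonded to S1. The ester-bearing side chain and the pyridine ring therefore sit on adjacent carbons of the isothiazole, and the ring carbon bonded to sulfur carries only hydrogen.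

As drawn, this reaction is a 1,3-dipolar cycloaddition of a nitrile sulfide to an alkyne; a card of that class is counted over 59 such reactions that we have computed ourselves, each with a path that joins its two ends; all of them are computed here along the path that bonds the substituted carbon of the alkyne to the carbon end of the dipole, and vary in the group on the nitrile sulfide's carbon and in the group on the triple bond; the same holds of this reaction, which is not one of them. At ωB97M-V/def2-TZVP//B3LYP-D3(BJ)/def2-SVP in the gas phase, all energies are electronic; a barrier counts from the separated molecules. On the card the middle eight tenths of the barriers run from 5.0 kcal/mol to 13.3 kcal/mol, around a median of 6.8 kcal/mol: that median is the estimate for this reaction. As an estimate for a member left out, the median of the others has a mean absolute error of 3.2 kcal/mol; for 37% of the members it lies within two kcal/mol. This reaction's barrier from the calculation itself is 7.1 kcal/mol. That lies inside the span of the card's middle eight tenths. The estimate is 0.3 kcal/mol too low; this miss is smaller than the card's mean error, 3.2 kcal/mol. At the saddle point, for C7-C3 the card's middle eight tenths run from 2.31 Å to 2.45 Å; the median of all, 2.40 Å, is the estimate; the calculated length, 2.37 Å, lies 0.03 Å from it; for S1-C4 the card's middle eight tenths run from 2.55 Å to 2.75 Å; the median of all, 2.65 Å, is the estimate; the calculated length, 2.58 Å, lies 0.07 Å from it. Which of the two forming bonds is the longer, the estimate has right: S1-C4. The saddle point is early, judged by how far the bond changes have come.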